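Across this step every bond stays in place, and each molecule ends as the drawing it began with. Look at `c1cc(C(=O)c2[c:4]([c:7]([s:5]c2N)-[c:6]2[c:9](ccc[c:3]2[F:1])[F:8])[CH2:2]C(C)(C)C)ccc1Cl`, compound P, and at `N([CH2:17][c:16]1[c:11](-[c:14]2[c:15](ccc[c:10]2[F:12])F)[n:13]c2cc(C)ccn12)(C)C`, compound Q. The origin of geometries and energies is a neural network potential named OrbMol v2. Each has a benzene ring bearing two fluorines, joined by a single bond to a five-membered ring, and that bond is C7-C6 in compound P and C11-C14 in compound Q. The step, each time, is a biaryl-type turn through the plane. On the benzene ring, C6 in compound P and C14 in compound Q each sit between the two fluorine-bearing carbons. On the other side, C7 lies between C4 and S5 in a thiophene, and C11 lies between C16 and N13. Of the four atoms beside the axis of compound P, C3 bears a fluorine, C9 bears a fluorine, C4 bears a methylene carbon and S5 is bare. Around C11-C14 of compound Q, C15 bears a fluorine, C10 bears a fluorine, C16 bears a methylene carbon and N13 is bare. Both moving parts carry the same pattern of neighbours, with a ring sulfur in compound P where compound Q has a ring nitrogen. The molecules differ in more than the groups beside the axis. The methylene carbon carries a tert-butyl group in compound P and a dimethylamino group in compound Q. The thiophene of compound P also holds an amino group and a chlorophenyl ketone, while the five-membered ring of compound Q is fused to a six-membered ring bearing a methyl group.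

Take compound P first. Going through the plane brings C4 of compound P past C9 and S5 past C3. Before the turn the twist of one ring against the other of compound P is about 60°, at the saddle point 6°, after the turn about 60°. The torsion C4-C7-C6-C3 of compound P measures 175° in the transition structure. Here H2 belongs to the methylene carbon on C4, F8 sits on C9 and F1 sits on C3. Where C4 of compound P passes C9, H2···F8 closes to 1.95 Å in the transition structure, and where S5 of compound P passes C3, S5···F1 closes to 2.51 Å in the transition state. At the transition state C7-C6 of compound P comes to 1.49 Å; it is 1.47 Å before the turn and 1.47 Å after the turn. Before the turn the angle C4-C7-C6 of compound P is 128°, at the transition state 135°, after the turn 128°. Counting starts at the starting form, with gas-phase electronic energy. The path runs over a saddle point 15.4 kcal/mol above the start for compound P. A single starting conformer stands behind each barrier. The end minus the start of compound P comes to 0.1 kcal/mol, and the two count as level. The potential imitates ωB97M-V/def2-TZVPD.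

Now the partner. Going through the plane brings C16 of compound Q past C10 and N13 past C15. At the transition state the angle between the two ring planes of compound Q comes to 4°; it is about 60° before the turn and about 65° after the turn. Here H17 belongs to the methylene carbon on C16, and F12 sits on C10. Where C16 of compound Q passes C10, the nearest approach is H17···F12 at 2.00 Å. The path here runs over a barrier of 10.1 kcal/mol for compound Q. Each molecule has one computed transition state here, and others may exist. The end minus the start of compound Q is 0.5 kcal/mol, too little to call one the lower. The barrier of compound P is 5.3 kcal/mol higher than that of compound Q.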